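How high is the barrier of each of the two ring closures open to `Clc1ccc(/[CH:2]=[S+:7]/[O-:5])cc1` and `c1coc([C:1]#[CH:4])n1`, and what sets their transition states apart?

The bonds to make run from C2 and O5 to the alkyne carbons C1 and C4, two new bonds in each case. C2-S7 drops to a single bond. C1-C4 drops to a double bond. In the drawn structures, C2 carries the chlorophenyl ring and one hydrogen, S7 is bonded to C2 and O5, C1 carries the oxazole ring, and C4 carries hydrogen.

That leaves two ways to pair the atoms. In `Clc1ccc(/[CH:2]=[S+:7]/[O-:5])cc1.c1coc([C:1]#[CH:4])n1>>Clc1ccc([C@@H:2]2[S:7][O:5][CH:4]=[C:1]2c2ncco2)cc1`, the substituted carbon at carbon path, C2-C1 forms and O5-C4 forms, and the product is `Clc1ccc([C@@H]2SOC=C2c2ncco2)cc1`. In `Clc1ccc(/[CH:2]=[S+:7]/[O-:5])cc1.c1coc([C:1]#[CH:4])n1>>Clc1ccc([C@H:2]2[S:7][O:5][C:1](c3ncco3)=[CH:4]2)cc1`, the substituted carbon at oxygen path, C2-C4 forms and O5-C1 forms, and the product is `Clc1ccc([C@@H:2]2[CH:4]=[C:1](c3ncco3)[O:5][S:7]2)cc1`. Each product holds a five-membered ring of C2, S7, O5 and the two former alkyne carbons.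

Three things are open. How far has each new bond come at its transition state? How high is each barrier? Which charges differ between the two transition states?

On each path the reacting atoms form a ring of five atoms at the transition state. For what comes next, bond orders are Wiberg bond orders in the IAO basis and charges are IAO charges, at B3LYP-D3(BJ)/def2-SVP. On the position of these structures along the path, the transition state is early in both paths. Turning to the new bonds of the substituted carbon at carbon path, C2-C1 stands at 22% of its change in bond order at the transition state of the substituted carbon at carbon path, and O5-C4 stands at 37% of its change in bond order. For the substituted carbon at oxygen path, C2-C4 stands at 42% of its change in bond order at the transition state of the substituted carbon at oxygen path, and O5-C1 stands at 19% of its change in bond order. As for the order of these two, at the transition state of the substituted carbon at oxygen path, O5-C1 is less advanced than C2-C4.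

Now the heights of the two saddle points. Here unless something else is named, an energy here is an electronic energy at ωB97M-V/def2-TZVP on geometries from B3LYP-D3(BJ)/def2-SVP in the gas phase, and a barrier is counted from the separated molecules. From the substituted carbon at oxygen path to the substituted carbon at carbon path the barrier in electronic energy above the separated molecules at ωB97M-V/def2-TZVP//B3LYP-D3(BJ)/def2-SVP in the gas phase goes down by 2.1 kcal/mol, from 18.4 kcal/mol to 16.3 kcal/mol. On this count, the substituted carbon at carbon path is favoured over the substituted carbon at oxygen path, of the paths computed. Beside this pair stands another: the barrier in electronic energy above the separated molecules at B3LYP-D3(BJ)/def2-SVP in the gas phase on the substituted carbon at carbon path, 5.4 kcal/mol, is lower than that on the substituted carbon at oxygen path, 8.9 kcal/mol. The two products come next, and the reaction energy in electronic energy between the separate, relaxed molecules of the two sides at ωB97M-V/def2-TZVP//B3LYP-D3(BJ)/def2-SVP in the gas phase on the substituted carbon at carbon path, -58.5 kcal/mol, is lower than that on the substituted carbon at oxygen path, -54.5 kcal/mol.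

What remains is the charge at the two transition states. C2 bonds to an alkyne carbon on each path, and the charge on C2 at the transition state of the substituted carbon at oxygen path, -0.27 e, and that at the transition state of the substituted carbon at carbon path, -0.27 e, are about the same. The alkyne carbons carry charges of their own. One transition state shows C1 with a charge of -0.11 e at the transition state of the substituted carbon at carbon path and C4 with a charge of -0.06 e. The other shows C4 with a charge of -0.19 e at the transition state of the substituted carbon at oxygen path and C1 with a charge of 0.02 e. O5 bonds to the remaining alkyne carbon on each path, and the charge on O5 at the transition state of the substituted carbon at oxygen path, -0.72 e, is more negative than that at the transition state of the substituted carbon at carbon path, -0.64 e.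

Does the charge on O5 at the transition state go along with the barrier here?

In this pair the lower barrier in electronic energy above the separated molecules at ωB97M-V/def2-TZVP//B3LYP-D3(BJ)/def2-SVP in the gas phase goes with the less negative charge on O5 at the transition state.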